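`COc1ccccc1CC[S@H+:6][SiH2-:7]>>COc1ccccc1CC[S:6][SiH3:7]`

`COc1cccc(CC[S@@H+:6][SiH2-:7])c1>>COc1cccc(CC[S:6][SiH3:7])c1`

The pair shown is made of two reactions of a single class: each time, from left to right as drawn, a shift of a hydrogen from sulfur to silicon in the Lewis adduct of a silylene with a single thiol molecule, the second half of the insertion into the S-H bond, computed in the gas phase.

In the 2-methoxyphenyl member and the 3-methoxyphenyl member alike, the atoms whose bonds change are the sulfur S6, the silicon Si7 and the hydrogen H6. On the left-hand side of each reaction stands a single adduct: S6 carries a formal positive charge and is bonded to H6, to Si7 and to a two-carbon chain attached to a benzene ring, while Si7 carries a formal negative charge and bears two hydrogens. On the right-hand side stands a neutral molecule with neither formal charge: S6 has two bonds, to the chain and to Si7, and Si7 bears three hydrogens, the former H6 among them. The bond Si7-H6 is new on the right-hand side, and the bond S6-H6 is gone. The one group that is changed is the methoxy group, by its place on the ring. In the 2-methoxyphenyl member it stands on the ring carbon next to the one bearing the chain; in the 3-methoxyphenyl member one ring carbon separates the two. On either side of each reaction, the group stands on none of S6, Si7 and H6 and next to none of them: the ring and the two chain carbons lie between the group and S6.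

Structures are not part of the comparison: reactants and products are those optimised at B3LYP-D3(BJ)/def2-SVP for both levels; the four reaction energies are electronic energies, computed for the gas phase; lower means further towards the negative; at 1.0 kcal/mol or less apart, two reaction energies are too close to call; right-hand side less left-hand side, taken between the reactant and the product, each at its lowest located minimum: that is either member's reaction energy.

At B3LYP-D3(BJ)/def2-SVP the reaction energy of the 2-methoxyphenyl member is -40.4 kcal/mol and that of the 3-methoxyphenyl member -43.9 kcal/mol; the difference comes to 3.5 kcal/mol, and the lower value belongs to the 3-methoxyphenyl member.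

At ωB97M-V/def2-TZVP, -42.2 kcal/mol is computed as the reaction energy of the 2-methoxyphenyl member, -44.8 kcal/mol as that of the 3-methoxyphenyl member: a difference of 2.6 kcal/mol, and the 3-methoxyphenyl member lies lower.

The difference, the 3-methoxyphenyl member's reaction energy less the 2-methoxyphenyl member's, is itself a reaction energy: that of a formal exchange, the 3-methoxyphenyl member's reaction run forwards and the 2-methoxyphenyl member's run backwards.

The shifts from B3LYP-D3(BJ)/def2-SVP to ωB97M-V/def2-TZVP are -1.8 kcal/mol (the 2-methoxyphenyl member) and -0.9 kcal/mol (the 3-methoxyphenyl member): the difference goes from -3.5 kcal/mol to -2.6 kcal/mol, a change of 0.9 kcal/mol.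

For 123 counted pairs from 117 reactions of the class, one reaction energy shifts by 1.4 kcal/mol and a pair's difference by 0.4 kcal/mol (median sizes); in eight pairs out of ten the difference changes by 0.7 kcal/mol at most; a lower member can be named at B3LYP-D3(BJ)/def2-SVP in 60 pairs: at ωB97M-V/def2-TZVP the same member is lower in 49, the other in none, and the call is too close in 11; this pair is one of the pairs counted for the class.

For a pair of the class that was not counted, estimate the difference at ωB97M-V/def2-TZVP by the one at B3LYP-D3(BJ)/def2-SVP; eight times out of ten the two lie within 0.7 kcal/mol; the lower member stays the lower in 49 of 60 pairs that can be ranked; single reaction energies are shifted at least twice as much, 1.4 kcal/mol against 0.4 kcal/mol in the median; what is measured is the change of level, not the error of either level.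

Held against that rule, this pair's difference changes by 0.9 kcal/mol, outside the rule's 0.7 kcal/mol; the 3-methoxyphenyl member stays the lower member, at B3LYP-D3(BJ)/def2-SVP and at ωB97M-V/def2-TZVP.

How often such an estimate holds was counted on some computed cases of the class; for further cases it may hold less often.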